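What sits on the reacting atoms before anything moves? In `c1ccc([C:5]#[N+:6][S-:2])cc1` the chain runs from the phenyl-bearing C5 through N6 to S2. In `CC(C)[C:3]#[C:7]C` the triple bond joins C3, which carries an isopropyl group, to C7, which carries a methyl group.

What has to be known next is which atom meets which. C5 and S2 are the two ends that can attach, and C3 and C7 are the two places open to them. That leaves two pairings. Path 1 is drawn as `c1ccc([C:5]#[N+:6][S-:2])cc1.CC(C)[C:3]#[C:7]C>>CC(C)[c:3]1[s:2][n:6][c:5](-c2ccccc2)[c:7]1C`: C5-C7 forms and S2-C3 forms, and the phenyl-bearing carbon meets the methyl-bearing carbon. Path 2 is drawn as `c1ccc([C:5]#[N+:6][S-:2])cc1.CC(C)[C:3]#[C:7]C>>CC(C)[c:3]1[c:5](-c2ccccc2)[n:6][s:2][c:7]1C`: C5-C3 forms and S2-C7 forms, and the phenyl-bearing carbon meets the isopropyl-bearing carbon. Each product holds a five-membered ring with sulfur and nitrogen side by side. Both products carry the same three groups, in different places.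

Can the drawing alone say which pairing comes with the lower barrier? The forecaster reasoned that the two alkyne carbons would differ only slightly in electronic terms. It expected a very small bias toward path 2 from that difference. The forecaster thought that hindrance would count for more. On path 2 the branched isopropyl group should be forced close to the phenyl ring. On path 1 the isopropyl group should lie near the sulfur, where the forecaster expected little hindrance. The forecaster judged that the penalty on path 2 would exceed the weak electronic bias, and it judged that path 1 would have the lower barrier.

Here the level is ωB97M-V/def2-TZVP//B3LYP-D3(BJ)/def2-SVP in the gas phase, energies are told in electronic energy and a barrier is measured from the separated molecules, save where something else is named. The blind forecast that path 1 would have the lower barrier does not hold: the barrier in electronic energy above the separated molecules at ωB97M-V/def2-TZVP//B3LYP-D3(BJ)/def2-SVP in the gas phase on path 1, 14.1 kcal/mol, and that on path 2, 14.2 kcal/mol, are about the same.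

How wide is the gap, exactly? The barrier in electronic energy above the separated molecules at ωB97M-V/def2-TZVP//B3LYP-D3(BJ)/def2-SVP in the gas phase of path 2 and that of path 1 lie 0.1 kcal/mol apart, which counts as about the same. Path 1 and path 2 lie too close to name a winner.

The next questions concern the atoms themselves. Charges are IAO charges and bond orders are Wiberg bond orders in the IAO basis, at B3LYP-D3(BJ)/def2-SVP. How far has each new bond come on path 1? C5-C7 stands at 19% of its change in bond order at the transition state of path 1, and S2-C3 stands at 20% of its change in bond order. Is one of the two running ahead? S2-C3 and C5-C7 are about equally far along at the transition state of path 1. The same questions go to path 2. C5-C3 stands at 19% of its change in bond order at the transition state of path 2, and S2-C7 stands at 19% of its change in bond order. S2-C7 and C5-C3 are about equally far along at the transition state of path 2. Where do the two saddle points stand along their paths? The transition state is early in both paths.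

The charges come next, starting with the two attaching atoms of the phenyl-bearing molecule. The two paths are about the same in the charge on C5 and the charge on S2, all at the transition state. The alkyne carbons still need asking, each with the group it bears. The calculation places -0.10 e on C7 at the transition state of path 1 and -0.05 e on C3. Beside these stand -0.11 e on C3 at the transition state of path 2 and -0.03 e on C7.

What of the two ends of the reaction, the separate molecules and the finished rings? The reaction energy in electronic energy between the separate, relaxed molecules of the two sides at ωB97M-V/def2-TZVP//B3LYP-D3(BJ)/def2-SVP in the gas phase on path 1, -82.6 kcal/mol, is lower than that on path 2, -80.5 kcal/mol.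

One check remains on the barriers themselves: does their closeness depend on the method behind the energy? The barrier in electronic energy above the separated molecules at B3LYP-D3(BJ)/def2-SVP in the gas phase on path 1, 10.2 kcal/mol, and that on path 2, 10.3 kcal/mol, are about the same.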